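`N#Cc1cccc([C:6]#[N+:2][N-:7][C:8]2=[C:3]([CH3:1])CCC2)c1`

The bond we have to make is H1-C6 and the bond we have to break is H1-C1, and this is the step on our board: `N#Cc1cccc([C:6]#[N+:2][N-:7][C:8]2=[C:3]([CH3:1])CCC2)c1>>N#Cc1cccc(/[CH:6]=[N:2]/[N:7]=[C:8]2/CCC[C:3]2=[CH2:1])c1`. H1 starts on C1, the methyl carbon attached to C3, and ends on C6, the carbon that carries the ring with the cyano group. The drawing changes around these atoms as well: C1-C3 rises to a double bond, C3-C8 drops to a single bond, C8-N7 rises to a double bond, and N2-C6 drops from a triple to a double bond. The step drawn here, read from left to right, is a [1,6] shift of hydrogen from a methyl group, cis to the dipole on the far carbon of the vinyl group, to the nitrile carbon of an N-vinyl nitrile imine, giving an azine. This shift is one of two rival steps of this nitrile imine, and this calculation does not show it to beat the other, ring closure to a 4H-pyrazole.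

We take the saddle point and the minima on both sides as optimised at B3LYP-D3(BJ)/def2-SVP, and every other level we try is a single point on those structures. Two questions stand open. How high is the saddle point that carries H1 from C1 to C6? And how far does that number differ from level to level?

Energies are given in electronic energy at B3LYP-D3(BJ)/def2-SVP in the gas phase and a barrier is counted from the reactant at its lowest located minimum, unless something else is named. For the passage of H1 the calculation gives a 25.2 kcal/mol barrier in electronic energy above the reactant at its lowest located minimum at B3LYP-D3(BJ)/def2-SVP in the gas phase. The step as a whole comes out with a -21.9 kcal/mol reaction energy in electronic energy between the reactant and the product, each at its lowest located minimum at B3LYP-D3(BJ)/def2-SVP in the gas phase.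

We take the other levels functional by functional, and the first stop keeps the functional of the geometry and swaps the basis set: B3LYP-D3(BJ)/def2-TZVP. This single point yields a 25.5 kcal/mol barrier in electronic energy above the reactant at its lowest located minimum at B3LYP-D3(BJ)/def2-TZVP//B3LYP-D3(BJ)/def2-SVP in the gas phase. For the whole step we write down a -23.3 kcal/mol reaction energy in electronic energy between the reactant and the product, each at its lowest located minimum at B3LYP-D3(BJ)/def2-TZVP//B3LYP-D3(BJ)/def2-SVP in the gas phase. Going from B3LYP-D3(BJ)/def2-SVP to B3LYP-D3(BJ)/def2-TZVP//B3LYP-D3(BJ)/def2-SVP, in electronic energy in the gas phase, moves the barrier, counted from the reactant at its lowest located minimum, by 0.3 kcal/mol: the two values count as about the same.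

Next on the board is B3LYP/6-31G(d). Here we write a 26.6 kcal/mol barrier in electronic energy above the reactant at its lowest located minimum at B3LYP/6-31G(d)//B3LYP-D3(BJ)/def2-SVP in the gas phase. The whole step carries a -22.6 kcal/mol reaction energy in electronic energy between the reactant and the product, each at its lowest located minimum at B3LYP/6-31G(d)//B3LYP-D3(BJ)/def2-SVP in the gas phase. Going from B3LYP-D3(BJ)/def2-SVP to B3LYP/6-31G(d)//B3LYP-D3(BJ)/def2-SVP, in electronic energy in the gas phase, raises the barrier, counted from the reactant at its lowest located minimum, by 1.4 kcal/mol.

Now both the functional and the basis set are new: M06-2X/6-311+G(d,p). Those same structures carry a 27.2 kcal/mol barrier in electronic energy above the reactant at its lowest located minimum at M06-2X/6-311+G(d,p)//B3LYP-D3(BJ)/def2-SVP in the gas phase. Across the step we note a -26.9 kcal/mol reaction energy in electronic energy between the reactant and the product, each at its lowest located minimum at M06-2X/6-311+G(d,p)//B3LYP-D3(BJ)/def2-SVP in the gas phase. Going from B3LYP-D3(BJ)/def2-SVP to M06-2X/6-311+G(d,p)//B3LYP-D3(BJ)/def2-SVP, in electronic energy in the gas phase, raises the barrier, counted from the reactant at its lowest located minimum, by 2.0 kcal/mol.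

The basis set stays and the functional changes for ωB97X-D/6-311+G(d,p). On the board goes a 24.4 kcal/mol barrier in electronic energy above the reactant at its lowest located minimum at ωB97X-D/6-311+G(d,p)//B3LYP-D3(BJ)/def2-SVP in the gas phase. Beside it we put a -28.3 kcal/mol reaction energy in electronic energy between the reactant and the product, each at its lowest located minimum at ωB97X-D/6-311+G(d,p)//B3LYP-D3(BJ)/def2-SVP in the gas phase. Going from B3LYP-D3(BJ)/def2-SVP to ωB97X-D/6-311+G(d,p)//B3LYP-D3(BJ)/def2-SVP, in electronic energy in the gas phase, moves the barrier, counted from the reactant at its lowest located minimum, by 0.8 kcal/mol: the two values count as about the same.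

The final stop is ωB97M-V/def2-TZVP, whose basis set we met at the first stop. The saddle point now carries a 25.3 kcal/mol barrier in electronic energy above the reactant at its lowest located minimum at ωB97M-V/def2-TZVP//B3LYP-D3(BJ)/def2-SVP in the gas phase. For the step as a whole we write a -29.7 kcal/mol reaction energy in electronic energy between the reactant and the product, each at its lowest located minimum at ωB97M-V/def2-TZVP//B3LYP-D3(BJ)/def2-SVP in the gas phase. Going from B3LYP-D3(BJ)/def2-SVP to ωB97M-V/def2-TZVP//B3LYP-D3(BJ)/def2-SVP, in electronic energy in the gas phase, moves the barrier, counted from the reactant at its lowest located minimum, by 0.1 kcal/mol: the two values count as about the same.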